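Let us begin with what is drawn on the board: `c1ccccc1/[CH:5]=[CH:3]/C(c1cnn(c(=O)c1)C)=O.[CH:1]1=[CH:8]C[CH:4]=[CH:9]1.C1CCCC(NC(Nc2cc(cc(C(F)(F)F)c2)C(F)(F)F)=S)C1>>c1ccccc1[C@@H:5]1[C@H:8]2C[C@H:4]([CH:9]=[CH:1]2)[C@H:3]1C(c1cnn(C)c(=O)c1)=O.FC(c1cc(cc(c1)C(F)(F)F)NC(NC1CCCCC1)=S)(F)F`. As drawn, the step is a Diels-Alder reaction of an unsaturated carbonyl compound with a thiourea beside it. What can you read off these structures? In the substrate, C3-C5 is the alkene double bond. A ketone sits on C3 and a phenyl group on C5, and the ketone links C3 to a six-membered ring holding two nitrogens. In the cyclopentadiene, C8-C1 and C9-C4 are the double bonds, joined through C1-C9, and a methylene group links C8 to C4. The aryl cyclohexyl thiourea looks the same on both sides of the arrow. Which bonds change? C5-C8 and C3-C4 form. C3-C5 falls to a single bond, as do C8-C1 and C9-C4, and C1-C9 becomes double.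

Now, what would you forecast from these pictures alone? The forecaster was shown the drawings, the bonds that change, the method and what was asked, but no number. The forecaster reasoned that the thiourea would bind a carbonyl oxygen and withdraw electron density from the enone. The forecaster argued that C5 should be the electrophilic carbon of the alkene. It expected the largest lobe of the acceptor orbital to lie on C5. The forecaster concluded that C8 should engage C5 first. C5-C8 should therefore be clearly the shorter new bond at the transition state. C3-C4 should stand longer there.

And the barrier? The forecaster reasoned that the phenyl group on C5 would raise the barrier by costing conjugation. It expected the thiourea to lower the barrier. It judged that these effects would roughly balance around the barrier of a simple enone with cyclopentadiene.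

Now to the calculation. OrbMol v2 (a neural network potential) yielded both energies and geometries. The potential approximates ωB97M-V with def2-TZVPD. A small network taught on related steps at the potential's target DFT level corrected both geometries and energies. Gas-phase electronic energy is meant, measured from the reactant-side minimum; in that minimum the molecules form one complex.

What does the saddle point look like? Its geometry has C5-C8 measuring 2.02 Å at the saddle point. The guess of 2.10 Å for C5-C8 turned out 0.08 Å too long. And the other new bond? The optimised structure has C3-C4 at 2.52 Å at the saddle. The guess of 2.60 Å for C3-C4 proved 0.08 Å too long. For comparison, take C5-C8 measuring 1.57 Å at the product end and C3-C4 measuring 1.58 Å at the path's product end.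

GFN2-xTB provided the Wiberg bond orders. Look at the new bonds in those terms: the saddle point shows a bond order of 0.40 for C5-C8 in the transition state and a bond order of 0.17 for C3-C4. What of the alkene? There you find a bond order of 1.37 for C3-C5. In the cyclopentadiene part, the computed values are a bond order of 1.40 for C8-C1, a bond order of 1.38 for C1-C9 and a bond order of 1.54 for C9-C4.

Now the energies. The step comes with a -19.1 kcal/mol reaction energy, from one end of the path to the other, where the products remain together as one complex. How high is the climb? The reactants face a 17.1 kcal/mol barrier. The blind guess of 14.0 kcal/mol for the barrier came out 3.1 kcal/mol too low. The start is one located arrangement of the partners, in one conformer, which need not be the lowest. The carbonyl group on the alkene lies away from the diene (exo), and the other approach is not told here.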